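`[CH:2]#[N+:4][CH2-:1].O=C1OC[CH:8]=[CH:9]1`

The question is what a methyl group in place of the hydrogen on C2 does to the barrier and the transition state of this cycloaddition.

In the nitrile ylide `[CH:2]#[N+:4][CH2-:1]`, C2 carries a hydrogen and C1 is a methylene end, with N4 between them. In `[CH2-:1][N+:4]#[C:2]C`, C2 carries a methyl group, and C1 and N4 stand as before. The partner in both members is the lactone `O=C1[CH:9]=[CH:8]CO1`, a five-membered ring. Its alkene carbons are C8, next to the ring methylene, and C9, next to the carbonyl group. The hydrogen member is drawn as `[CH:2]#[N+:4][CH2-:1].O=C1OC[CH:8]=[CH:9]1>>O=C1OC[C@H:8]2[CH:2]=[N:4][CH2:1][C@@H:9]12`. Two bonds form, C2-C8 and C1-C9, while C2-N4 drops from a triple to a double bond and C8-C9 drops to a single bond. The group that varies sits directly on C2, an atom that gains a bond.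

The forecaster reasoned that a methyl group on C2 would make the dipole a slightly better donor and nudge the barrier down. The forecaster expected two other effects to outweigh this. It reasoned that the bent hydrogen dipole would be unusually eager to bond and that a methyl group would stabilise the reactant. The forecaster expected a distortion cost at the forming C2-C8 bond as well. The forecaster concluded that the hydrogen member would have the lower barrier, and it judged the size of the gap from the balance of these effects.

For the calculation, energies are given in electronic energy at ωB97M-V/def2-TZVP//B3LYP-D3(BJ)/def2-SVP in the gas phase and a barrier is counted from the separated molecules, unless something else is named. The blind forecast that the hydrogen member would have the lower barrier does not hold: the barrier in electronic energy above the separated molecules at ωB97M-V/def2-TZVP//B3LYP-D3(BJ)/def2-SVP in the gas phase for the hydrogen member, 2.7 kcal/mol, is higher than that for the methyl member, 1.0 kcal/mol. Now the size of the gap: the blind forecast of 1.5 kcal/mol for the gap by which the hydrogen member would lie below the other, both barriers taken in electronic energy above the separated molecules at ωB97M-V/def2-TZVP//B3LYP-D3(BJ)/def2-SVP in the gas phase, came out 3.2 kcal/mol too large. In the calculation, the barrier in electronic energy above the separated molecules at ωB97M-V/def2-TZVP//B3LYP-D3(BJ)/def2-SVP in the gas phase of the methyl member lies 1.7 kcal/mol below that of the hydrogen member.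

Next come the two transition states. The bond orders are of Wiberg's kind, in the IAO basis and the charges are IAO charges, at B3LYP-D3(BJ)/def2-SVP. The transition state is early in both members. The bonds to ask about are C2-C8, at the changed atom, and then C1-C9. The two members are about the same in the share of its change in bond order that C2-C8 has made, the share of its change in bond order that C1-C9 has made, the charge on C8 and the charge on C9, all at the transition state. What differs sits on the two ends of the three-atom unit. At the changed atom, the charge on C2 at the transition state of the methyl member, 0.05 e, is more positive than that at the transition state of the hydrogen member, -0.11 e. At the methylene end, the charge on C1 at the transition state of the methyl member, -0.23 e, is more negative than that at the transition state of the hydrogen member, -0.20 e.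

The step ends in `O=C1OC[C@H]2C=NC[C@@H]12` for the hydrogen member and in `CC1=NC[C@@H]2C(=O)OC[C@H]12` for the methyl member. For these two products, the reaction energy in electronic energy between the separate, relaxed molecules of the two sides at ωB97M-V/def2-TZVP//B3LYP-D3(BJ)/def2-SVP in the gas phase for the hydrogen member, -74.0 kcal/mol, is higher than that for the methyl member, -76.2 kcal/mol. Finally, for the two barriers, the barrier in electronic energy above the separated molecules at B3LYP-D3(BJ)/def2-SVP in the gas phase for the hydrogen member, -0.1 kcal/mol, is higher than that for the methyl member, -2.2 kcal/mol.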